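How high is the barrier of this step, and how far does the number differ from one level of theory to the next?

Let us start from the ring of atoms in which the bonds change, and read it off the step `Fc1cc(F)cc(C[N+:5]([B-:6](F)(F)[CH2:3][CH:7]=[CH2:4])=[CH2:8])c1>>Fc1cc(F)cc(C[N:5]([B:6](F)F)[CH2:8][CH2:4][CH:7]=[CH2:3])c1`. At the saddle point the reacting atoms form a ring of six, in the chair shape. The step drawn here, read from left to right, is a transfer of the allyl group from boron to the imine carbon within the adduct of an allylborane with an imine, over a ring of six, giving an aminoborane.

Look at the reactant. B6 carries a formal negative charge, two fluorines and the allyl group through C3, while N5 carries a formal positive charge, the difluorobenzyl group and a double bond to the methylene end C8. The bond C4-C8 forms and the bond C3-B6 breaks. C7-C3 rises to a double bond, C4-C7 drops to a single bond, and N5-C8 drops to a single bond. The product is neutral, with no formal charge on either B6 or N5.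

The saddle point and the minima on both sides were optimised at B3LYP-D3(BJ)/def2-SVP, and each other level is a single point on those optimised structures. So what does each level give for the barrier, and what for the reaction energy? How far apart do the levels stand?

The setting, unless another is named: electronic energy, B3LYP-D3(BJ)/def2-SVP, the gas phase, with a barrier measured from the reactant at its lowest located minimum. The level of the optimised structures itself gives a barrier of 4.9 kcal/mol at B3LYP-D3(BJ)/def2-SVP in the gas phase, in electronic energy, above the reactant at its lowest located minimum. Changing the basis set, the calculation has a barrier of 6.0 kcal/mol at B3LYP-D3(BJ)/def2-TZVP//B3LYP-D3(BJ)/def2-SVP in the gas phase, in electronic energy, above the reactant at its lowest located minimum. A further single point comes to a barrier of 5.8 kcal/mol at B3LYP/6-31G(d)//B3LYP-D3(BJ)/def2-SVP in the gas phase, in electronic energy, above the reactant at its lowest located minimum. The next level yields a barrier of 6.8 kcal/mol at M06-2X/6-311+G(d,p)//B3LYP-D3(BJ)/def2-SVP in the gas phase, in electronic energy, above the reactant at its lowest located minimum. The remaining level has a barrier of 7.4 kcal/mol at ωB97X-D/6-311+G(d,p)//B3LYP-D3(BJ)/def2-SVP in the gas phase, in electronic energy, above the reactant at its lowest located minimum.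

Now the whole step, from reactant to product. The level of the optimised structures gives a reaction energy of -25.1 kcal/mol at B3LYP-D3(BJ)/def2-SVP in the gas phase, in electronic energy, between the reactant and the product, each at its lowest located minimum. With the basis set changed, there is a reaction energy of -25.1 kcal/mol at B3LYP-D3(BJ)/def2-TZVP//B3LYP-D3(BJ)/def2-SVP in the gas phase, in electronic energy, between the reactant and the product, each at its lowest located minimum. The further single point has a reaction energy of -25.9 kcal/mol at B3LYP/6-31G(d)//B3LYP-D3(BJ)/def2-SVP in the gas phase, in electronic energy, between the reactant and the product, each at its lowest located minimum. Next comes a reaction energy of -25.9 kcal/mol at M06-2X/6-311+G(d,p)//B3LYP-D3(BJ)/def2-SVP in the gas phase, in electronic energy, between the reactant and the product, each at its lowest located minimum. The remaining level yields a reaction energy of -26.9 kcal/mol at ωB97X-D/6-311+G(d,p)//B3LYP-D3(BJ)/def2-SVP in the gas phase, in electronic energy, between the reactant and the product, each at its lowest located minimum.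

Now set each barrier against the level of the optimised structures, in that same order. For the basis set change, going from B3LYP-D3(BJ)/def2-SVP to B3LYP-D3(BJ)/def2-TZVP//B3LYP-D3(BJ)/def2-SVP, in electronic energy in the gas phase, raises the barrier, counted from the reactant at its lowest located minimum, by 1.1 kcal/mol. For the further single point, going from B3LYP-D3(BJ)/def2-SVP to B3LYP/6-31G(d)//B3LYP-D3(BJ)/def2-SVP, in electronic energy in the gas phase, moves the barrier, counted from the reactant at its lowest located minimum, by 0.9 kcal/mol: the two values count as about the same. As for the next level, going from B3LYP-D3(BJ)/def2-SVP to M06-2X/6-311+G(d,p)//B3LYP-D3(BJ)/def2-SVP, in electronic energy in the gas phase, raises the barrier, counted from the reactant at its lowest located minimum, by 1.9 kcal/mol. And for the remaining level, going from B3LYP-D3(BJ)/def2-SVP to ωB97X-D/6-311+G(d,p)//B3LYP-D3(BJ)/def2-SVP, in electronic energy in the gas phase, raises the barrier, counted from the reactant at its lowest located minimum, by 2.5 kcal/mol.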